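`CC(=O)c1cccc[c:4]1-[c:3]1[n:5][o:6][c:9](=O)[o:2]1`

A: The reactant holds a five-membered ring with a carbonyl group outside it. C3 of that ring bears N5, O2 and the aryl carbon C4. C9 lies between O6 and O2 and carries the carbonyl oxygen. An acetyl group sits on the aryl ring, on the carbon next to C4. The whole step as drawn is `CC(=O)c1cccc[c:4]1-[c:3]1[n:5][o:6][c:9](=O)[o:2]1>>CC(=O)c1cccc[c:4]1[N:5]=[C:3]=[O:2].O=[C:9]=[O:6]`.

B: Which bonds does the drawing change?

A: C4-N5 forms. C4-C3, N5-O6 and C9-O2 break. C3-O2 rises to a double bond. O6-C9 rises to a double bond. The step drawn here, read from left to right, is a loss of carbon dioxide from a dioxazolone to an isocyanate (the Lossen type).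

B: What would one expect from these structures alone?

A: The forecaster reasoned that N5-O6 and C9-O2 must both stretch before C4 gains any bonding to N5. It reasoned that aryl groups migrate readily, which should keep the climb below the cost of a simple N5-O6 homolysis. The forecaster thought that the acetyl group should weaken the migrating ability of C4 by withdrawing electron density.

B: And the energy of the whole step?

A: The forecaster expected the step to release energy, since carbon dioxide and the isocyanate should be very stable products and the weak N5-O6 bond would disappear.

B: How high is the climb in the calculation?

A: Energies are given in electronic energy at ωB97M-V/def2-TZVP//B3LYP-D3(BJ)/def2-SVP in the gas phase, unless something else is named, and a barrier is counted from the reactant at its lowest located minimum. The step then has a 43.2 kcal/mol barrier in electronic energy above the reactant at its lowest located minimum at ωB97M-V/def2-TZVP//B3LYP-D3(BJ)/def2-SVP in the gas phase. The blind forecast of 34.0 kcal/mol for the barrier in electronic energy above the reactant at its lowest located minimum at ωB97M-V/def2-TZVP//B3LYP-D3(BJ)/def2-SVP in the gas phase was 9.2 kcal/mol too low.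

B: The drawing has one reactant molecule. From where else can that be counted?

A: The minimum at the reactant end of the path is a starting point of its own. The step has a 43.2 kcal/mol barrier in electronic energy above the minimum at the reactant end of the path at ωB97M-V/def2-TZVP//B3LYP-D3(BJ)/def2-SVP in the gas phase.

B: Now keep the geometries and change the level.

A: Keeping the structures of the saddle point and of the minima on both sides as B3LYP-D3(BJ)/def2-SVP gave them, the barrier in electronic energy above the reactant at its lowest located minimum in the gas phase is 39.6 kcal/mol at B3LYP-D3(BJ)/def2-SVP, 38.8 kcal/mol at B3LYP-D3(BJ)/6-31G(d), 35.7 kcal/mol at B3LYP-D3(BJ)/def2-TZVP, 47.1 kcal/mol at ωB97X-D/def2-SVP and 43.2 kcal/mol at ωB97M-V/def2-TZVP.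

B: And set against the level that gave the geometries?

A: Take the shifts one at a time. Set against B3LYP-D3(BJ)/def2-SVP, B3LYP-D3(BJ)/6-31G(d)//B3LYP-D3(BJ)/def2-SVP moves the barrier, counted from the reactant at its lowest located minimum, by 0.8 kcal/mol, which counts as about the same, both in electronic energy in the gas phase. Then, set against B3LYP-D3(BJ)/def2-SVP, B3LYP-D3(BJ)/def2-TZVP//B3LYP-D3(BJ)/def2-SVP lowers the barrier, counted from the reactant at its lowest located minimum, by 3.8 kcal/mol, both in electronic energy in the gas phase. Finally, set against B3LYP-D3(BJ)/def2-SVP, ωB97X-D/def2-SVP//B3LYP-D3(BJ)/def2-SVP raises the barrier, counted from the reactant at its lowest located minimum, by 7.5 kcal/mol, both in electronic energy in the gas phase.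

B: What does a continuum solvent do to the barrier?

A: Two models of one solvent come first. Going from the gas phase to a conductor-like polarizable continuum model of acetonitrile at B3LYP-D3(BJ)/def2-SVP, in electronic energy, moves the barrier, counted from the reactant at its lowest located minimum, by 0.8 kcal/mol, which counts as about the same. Beside it, going from the gas phase to the SMD (solvation model based on density) continuum model of acetonitrile at B3LYP-D3(BJ)/def2-SVP, in electronic energy, moves the barrier, counted from the reactant at its lowest located minimum, by 0.6 kcal/mol, which counts as about the same. The second solvent has two models as well. Going from the gas phase to a conductor-like polarizable continuum model of toluene at B3LYP-D3(BJ)/def2-SVP, in electronic energy, moves the barrier, counted from the reactant at its lowest located minimum, by 0.4 kcal/mol, which counts as about the same. Beside it, going from the gas phase to the SMD (solvation model based on density) continuum model of toluene at B3LYP-D3(BJ)/def2-SVP, in electronic energy, moves the barrier, counted from the reactant at its lowest located minimum, by 0.1 kcal/mol, which counts as about the same.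

B: Where does the step lead?

A: The path has a -45.7 kcal/mol reaction energy in electronic energy between the minima at the two ends of the path at ωB97M-V/def2-TZVP//B3LYP-D3(BJ)/def2-SVP in the gas phase. The same two minima give a -52.1 kcal/mol reaction energy in electronic energy between the minima at the two ends of the path at B3LYP-D3(BJ)/def2-SVP in the gas phase. The separated products give a -41.6 kcal/mol reaction energy in electronic energy between the separate, relaxed molecules of the two sides at ωB97M-V/def2-TZVP//B3LYP-D3(BJ)/def2-SVP in the gas phase. The blind forecast of -55.0 kcal/mol for the reaction energy in electronic energy between the separate, relaxed molecules of the two sides at ωB97M-V/def2-TZVP//B3LYP-D3(BJ)/def2-SVP in the gas phase was 13.4 kcal/mol too low.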